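A: Look at this drawing: `C[C:5](=[C:8](C)C)/[C:3](N)=[N:4]/N>>C[C:5]1=[C:3](N)[N:4](N)[C:8]1(C)C`. On seeing it, the forecaster thought of a thermal ring closure, with four electrons moving along the conjugated chain.

B: Which atoms does that join?

A: C8 and N4, the two ends of the chain. As drawn, C8 carries two methyl groups, C5 carries one, and C3 and N4 each carry an amino group. C8-N4 forms and closes a four-membered ring. C5-C8 drops to a single bond, C3-C5 rises to a double bond, and C3-N4 drops to a single bond.

B: What did the forecaster make of the barrier?

A: The forecaster reasoned that a four-membered ring would leave the product well above the reactant. It thought the open chain would give up its conjugation on closing. It also expected the amino group on C3 to repay that loss only in part. The forecaster judged that the two methyl groups on C8 would push the barrier a little above the usual range for uphill closures of this kind.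

B: And the look of the saddle point?

A: The forecaster reasoned that an uphill closure should resemble its product. The forecaster expected a late transition state with the forming bond already short.

B: So what does the calculation locate?

A: It locates a structure with a single imaginary frequency of 260i cm-1. Along the path the bonds change in one stage.

B: How high is the climb?

A: Barriers are counted from the minimum at the reactant end of the path; unless something else is named they are given in electronic energy, in the gas phase, at ωB97M-V/def2-TZVP//B3LYP-D3(BJ)/def2-SVP. Closing the ring comes with an 18.0 kcal/mol reaction energy in electronic energy between the minima at the two ends of the path at ωB97M-V/def2-TZVP//B3LYP-D3(BJ)/def2-SVP in the gas phase. The climb itself comes out as a barrier of 40.1 kcal/mol in electronic energy above the minimum at the reactant end of the path at ωB97M-V/def2-TZVP//B3LYP-D3(BJ)/def2-SVP in the gas phase. The blind forecast of 38.0 kcal/mol for the barrier in electronic energy above the minimum at the reactant end of the path at ωB97M-V/def2-TZVP//B3LYP-D3(BJ)/def2-SVP in the gas phase lies 2.1 kcal/mol under the calculated value.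

B: Now the bond that closes the ring.

A: The optimised structures show C8-N4 measuring 1.54 Å at the product end of the path and C8-N4 measuring 2.07 Å at the transition state. The forecast of 2.05 Å for C8-N4 is 0.02 Å shorter than the calculated value and counts as a hit.

B: What about the charges and the bonding along the chain?

A: The charges are IAO charges and the bond orders are of Wiberg's kind, in the IAO basis, at B3LYP-D3(BJ)/def2-SVP. C8 carries a charge of 0.04 e on C8 at the reactant end of the path and a charge of 0.13 e on C8 at the transition state. N4 carries a charge of -0.27 e on N4 at the reactant end of the path and a charge of -0.24 e on N4 at the transition state. The closing bond has a C8-N4 bond order of 0.48, and C8-N4 has covered 51% of the way to its product bond order. Along the chain the calculation has a C5-C8 bond order of 1.23, a C3-C5 bond order of 1.41 and a C3-N4 bond order of 1.28.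

B: And the character of the saddle point?

A: The blind forecast that the transition state would be late does not hold: this is a central transition state.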